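Student: What does it take to run `C[NH:2][NH:4][CH:3](C)[CH2:8]C>>C/[N:2]=[NH+:4]/[CH-:3]C.C[CH3:8]`, and how does the step go?

Tutor: A forecaster with only these structures in view thought of a concerted fragmentation in which H2 would migrate from N2 to C8 as C3-C8 broke. Let us read the drawing with that thought in mind. N2 carries H2 and a methyl group. N4 links N2 to C3, and C3 carries a methyl group and the ethyl group whose methylene end is C8. On the right of the arrow stands ethane, which holds C8 and H2, beside a fragment with N4 doubly bonded to N2, a formal positive charge on N4 and a formal negative charge on C3. C8-H2 forms, C3-C8 breaks and N2-H2 breaks. H2, N2, N4, C3 and C8 make up the ring of five atoms at the transition state.

The forecaster reasoned that all five atoms would be engaged at once. It judged that a ring of this size would be less comfortable than a ring of six. The forecaster argued that a pair of products with separated charges should be very costly. It thought that cleaving an unactivated carbon-carbon single bond should cost dearly as well. It assumed that the alkyl groups should make only a slight difference. The forecaster concluded that the ring and the cost of the products should both push the barrier up. It reasoned that a strongly endothermic step should have a transition state resembling its products, one that would count as late. The forecaster pictured C3-C8 as largely broken and H2 as advanced toward C8. It expected H2 to sit between N2 and C8 with the two partial bonds close to equal in length.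

Now we can set numbers beside all that, and they need one convention. What follows is electronic energy at ωB97M-V/def2-TZVP on geometries from B3LYP-D3(BJ)/def2-SVP in the gas phase wherever nothing else is named, with each barrier counted from the minimum at the reactant end of the path. So how high is the climb? With the saddle point and the minima on both sides kept as optimised at B3LYP-D3(BJ)/def2-SVP, the barrier in electronic energy above the minimum at the reactant end of the path in the gas phase comes to 67.0 kcal/mol at B3LYP-D3(BJ)/def2-SVP, 74.7 kcal/mol at M06-2X/def2-TZVP and 75.0 kcal/mol at ωB97M-V/def2-TZVP. The blind forecast of 68.0 kcal/mol for the barrier in electronic energy above the minimum at the reactant end of the path at ωB97M-V/def2-TZVP//B3LYP-D3(BJ)/def2-SVP in the gas phase lies 7.0 kcal/mol under the calculated value. The step as a whole carries a 31.7 kcal/mol reaction energy in electronic energy between the minima at the two ends of the path at ωB97M-V/def2-TZVP//B3LYP-D3(BJ)/def2-SVP in the gas phase.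

The motion that carries the molecule across has a single imaginary frequency of 1190i cm-1. Three bonds share that motion. C8-H2 makes up 55% of the stretching of the three forming and breaking bonds in the imaginary mode, and N2-H2 makes up 44% of the stretching of the three forming and breaking bonds in the imaginary mode. C3-C8 makes up 1% of the stretching of the three forming and breaking bonds in the imaginary mode.

Now follow H2 as it moves between its two partners. From the nitrogen side the computed path has N2-H2 measuring 1.02 Å at the reactant end of the path and N2-H2 measuring 1.23 Å at the transition state. The forecast of 1.40 Å for N2-H2 is 0.17 Å longer than the calculated value. On the carbon side the optimised structures show C8-H2 measuring 1.10 Å at the product end of the path, and beside it C8-H2 measuring 1.49 Å at the transition state. The forecast of 1.40 Å for C8-H2 is 0.09 Å shorter than the calculated value and counts as a hit. The computed path also has C3-C8 measuring 1.54 Å at the reactant end of the path and C3-C8 measuring 2.47 Å at the transition state.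

Lengths alone leave one question open: how far has each bond come? The bond orders are of Wiberg's kind, in the IAO basis and the charges are IAO charges, at B3LYP-D3(BJ)/def2-SVP. The three bonds that form or break carry a C3-C8 bond order of 0.34 at the transition state, an N2-H2 bond order of 0.54 and a C8-H2 bond order of 0.39. Along the backbone the structure has a C3-N4 bond order of 1.36 and an N4-N2 bond order of 1.12. For charge, C8 is the atom to watch, with C8 with a charge of -0.25 e at the reactant end of the path and C8 with a charge of -0.45 e at the transition state. Measured as progress, C3-C8 has covered 66% of the way to its product bond order. N2-H2 has covered 41% of the way to its product bond order, and C8-H2 has covered 41% of the way to its product bond order. On average the three forming and breaking bonds stand at 49% of their change in bond order. The blind forecast that the transition state would be late does not hold: this is a central transition state.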